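`CC[C:6]([CH:2]=[CH2:4])=[CH2:3].O=C/[CH:9]=[CH:7]/Cl`

I start from the ring, because that is where all the bond work happens. At the transition state of each path the reacting atoms form a ring of six atoms: C4, C2, C6 and C3 from the diene `[CH2:4]=[CH:2][C:6](=[CH2:3])CC`, with C9 and C7 from the alkene `O=C/[CH:9]=[CH:7]/Cl`. The diene enters s-cis on all four paths. Reading the two molecules as drawn, C6 carries the ethyl group and is double-bonded to C3, while C2 is double-bonded to C4. On the alkene, C9 carries the aldehyde group and C7 carries the chlorine.

There are two ways to join the ends. On the para paths, C4-C9 and C3-C7 form. On the meta paths, C4-C7 and C3-C9 form. Either way, C2-C6 rises to a double bond, C4-C2 and C6-C3 each drop to a single bond, and C9-C7 drops to a single bond. Each way of joining also goes by two names, endo and exo, which makes four paths from one pair of molecules.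

The exo para path runs `CC[C:6]([CH:2]=[CH2:4])=[CH2:3].O=C/[CH:9]=[CH:7]/Cl>>CC[C:6]1=[CH:2][CH2:4][C@H:9](C=O)[C@@H:7](Cl)[CH2:3]1`, and the endo meta path runs `CC[C:6]([CH:2]=[CH2:4])=[CH2:3].O=C/[CH:9]=[CH:7]/Cl>>CC[C:6]1=[CH:2][CH2:4][C@@H:7](Cl)[C@H:9](C=O)[CH2:3]1`. The endo para path ends in `CC[C:6]1=[CH:2][CH2:4][C@@H:9](C=O)[C@H:7](Cl)[CH2:3]1`, and the exo meta path ends in `CC[C:6]1=[CH:2][CH2:4][C@@H:7](Cl)[C@H:9](C=O)[CH2:3]1`. The two para products are drawn as mirror images, but the hand is arbitrary: each path gives both enantiomers. Every product is a six-membered ring with the ethyl group on C6. In the para products, C9 stands across the ring from C6. In the meta products, C3 alone lies between C9 and C6. Anyone who wants one of these isomers cares about exactly that placement.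

Throughout, by bond order is meant the Wiberg bond order in the IAO basis, by charge the IAO charge, at B3LYP-D3(BJ)/def2-SVP. That leaves me with a few plain questions. How high is each barrier? Do the paths separate by the way the ends join, or by endo and exo? Which of the two new bonds has come further at each transition state? What charge do the two alkene carbons carry there? And where do the products land?

I will take the four transition states in turn. One optimised structure has C4-C9 at 2.53 Å and C3-C7 at 2.06 Å at the transition state of the exo para path. For the energies, the level is ωB97M-V/def2-TZVP//B3LYP-D3(BJ)/def2-SVP in the gas phase and the energies are given in electronic energy, unless something else is named; a barrier is counted from the separated molecules. This structure comes to a barrier of 17.5 kcal/mol in electronic energy above the separated molecules at ωB97M-V/def2-TZVP//B3LYP-D3(BJ)/def2-SVP in the gas phase on the exo para path.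

Switching to the other way of joining the ends, the computed structure has C4-C7 at 2.06 Å and C3-C9 at 2.48 Å at the transition state of the endo meta path. Its height is a barrier of 16.6 kcal/mol in electronic energy above the separated molecules at ωB97M-V/def2-TZVP//B3LYP-D3(BJ)/def2-SVP in the gas phase on the endo meta path.

Back with the para bonds, the calculation has C4-C9 at 2.53 Å and C3-C7 at 2.10 Å at the transition state of the endo para path. This one shows a barrier of 16.6 kcal/mol in electronic energy above the separated molecules at ωB97M-V/def2-TZVP//B3LYP-D3(BJ)/def2-SVP in the gas phase on the endo para path.

The remaining structure has C4-C7 at 2.09 Å and C3-C9 at 2.49 Å at the transition state of the exo meta path. It comes to a barrier of 18.2 kcal/mol in electronic energy above the separated molecules at ωB97M-V/def2-TZVP//B3LYP-D3(BJ)/def2-SVP in the gas phase on the exo meta path.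

What separates the two endo paths? The barrier in electronic energy above the separated molecules at ωB97M-V/def2-TZVP//B3LYP-D3(BJ)/def2-SVP in the gas phase of the endo meta path and that of the endo para path lie 0.0 kcal/mol apart, which counts as about the same. The endo meta path and the endo para path lie too close to name a winner.

And each endo path beside its exo partner? For the para pair, the barrier in electronic energy above the separated molecules at ωB97M-V/def2-TZVP//B3LYP-D3(BJ)/def2-SVP in the gas phase on the endo para path, 16.6 kcal/mol, and that on the exo para path, 17.5 kcal/mol, are about the same. For the meta pair, the barrier in electronic energy above the separated molecules at ωB97M-V/def2-TZVP//B3LYP-D3(BJ)/def2-SVP in the gas phase on the endo meta path, 16.6 kcal/mol, is lower than that on the exo meta path, 18.2 kcal/mol. All four barriers span a range of 1.6 kcal/mol between the lowest and the highest value of the barrier in electronic energy above the separated molecules at ωB97M-V/def2-TZVP//B3LYP-D3(BJ)/def2-SVP in the gas phase in the series.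

Now the bonds themselves. Which new bond has come further in the para structures? C3-C7 is further along than C4-C9 at the transition state of the exo para path, and at the transition state of the endo para path, C3-C7 is further along than C4-C9. And in the meta structures? C4-C7 is further along than C3-C9 at the transition state of the endo meta path, and at the transition state of the exo meta path, C4-C7 is further along than C3-C9. Both C3-C7 and C4-C7 end on the carbon that carries the chlorine. On the position of the saddle points along the way, the transition state is early in all four paths.

Next, the two alkene carbons. The calculation puts a charge of -0.10 e on C7 at the transition state of the endo para path beside a charge of -0.21 e on C9. Another structure has a charge of -0.11 e on C7 at the transition state of the endo meta path and a charge of -0.20 e on C9. A further one shows a charge of -0.09 e on C7 at the transition state of the exo para path and a charge of -0.22 e on C9. The remaining one has a charge of -0.10 e on C7 at the transition state of the exo meta path and a charge of -0.21 e on C9.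

Where do the products land? In rising order of the reaction energy in electronic energy between the separate, relaxed molecules of the two sides at ωB97M-V/def2-TZVP//B3LYP-D3(BJ)/def2-SVP in the gas phase: the endo meta path, -48.2 kcal/mol, and the exo meta path, -48.2 kcal/mol, and the endo para path, -47.3 kcal/mol, and the exo para path, -47.3 kcal/mol, about the same.

One more pair of numbers belongs beside the endo barriers: the calculation also has a barrier of 8.5 kcal/mol in electronic energy above the separated molecules at B3LYP-D3(BJ)/def2-SVP in the gas phase on the endo para path and a barrier of 9.3 kcal/mol in electronic energy above the separated molecules at B3LYP-D3(BJ)/def2-SVP in the gas phase on the endo meta path.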